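Here is the step for today: `[CH3:3][OH:5].CC(C)(c1ccccc1F)[CH:8]=[O:7]>>[CH2:3]=[O:5].CC(C)(c1ccccc1F)[CH2:8][OH:7]`. As drawn, from left to right, this step is an uncatalysed transfer of two hydrogens from an alcohol to a carbonyl group. Which bonds have to be made and broken? H3-C8 and H5-O7 form, H3-C3 and O5-H5 break. Where do the two hydrogens start? Both stand on the alcohol `[CH3:3][OH:5]`, which is methanol: H3 on its carbon C3, H5 on its oxygen O5. Where do they end up? H3 passes to C8 and H5 passes to O7, the two atoms of the aldehyde group of `CC(C)([CH:8]=[O:7])c1ccccc1F`. Now look at what stands at C8: beside its own hydrogen and O7, it carries one further carbon, and that carbon bears two methyl groups and a phenyl ring with a fluorine on the ring position next to the point of attachment. What becomes of the two carbon-oxygen bonds? C3-O5 rises to a double bond, which gives formaldehyde, `[CH2:3]=[O:5]`, with two hydrogens on C3. C8-O7 drops to a single bond, which gives the alcohol `CC(C)([CH2:8][OH:7])c1ccccc1F`, where C8 carries two hydrogens and O7 carries the former H5. Every barrier here is an electronic energy at B3LYP-D3(BJ)/def2-SVP; the zero of every barrier is the separated molecules; every structure stays as optimised in the gas phase; a solvent model changes the energy alone. This step's barrier stands at 23.9 kcal/mol in a conductor-like polarizable continuum model of acetonitrile and at 22.9 kcal/mol in the SMD (solvation model based on density) continuum model of acetonitrile; that makes a shift of -1.0 kcal/mol. In the class as counted, 249 steps, a median shift of -0.8 kcal/mol is found, and a span of -1.0 kcal/mol to -0.5 kcal/mol for eight of ten; this step belongs to those counted and lies at the lower edge of that span. With a further step of the class in view, the barrier in the SMD model of acetonitrile is estimated as the one in the conductor-like model of acetonitrile less 0.8 kcal/mol; the margin that goes with the estimate is 0.3 kcal/mol (so far does the span reach from its median); the margin takes up the spread of the shift: how near a continuum model comes to a real solvent is another matter. For the step at hand, 23.9 kcal/mol less 0.8 kcal/mol gives 23.1 kcal/mol; in the SMD model of acetonitrile the calculation finds 22.9 kcal/mol; the two lie 0.2 kcal/mol apart, inside the margin; without the 0.8 kcal/mol of the rule the gap is 1.0 kcal/mol. On the same geometries the more reliable ωB97M-V/def2-TZVP puts this step's gas-phase barrier 8.9 kcal/mol higher than B3LYP-D3(BJ)/def2-SVP does.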